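`CC(C)/[CH:6]=[S+:1]/[O-:2].c1coc([CH:4]=[CH2:7])c1>>CC(C)[C@@H:6]1[S:1][O:2][C@H:4](c2ccco2)[CH2:7]1`

`CC(C)/[CH:6]=[S+:1]/[O-:2].Fc1ccccc1[CH:4]=[CH2:7]>>CC(C)[C@@H:6]1[S:1][O:2][C@H:4](c2ccccc2F)[CH2:7]1`

As drawn, from left to right, either reaction is a 1,3-dipolar cycloaddition of a sulfine (a thiocarbonyl oxide) to an alkene.

In the 2-furyl member and the 2-fluorophenyl member, the sulfine is the same molecule. It is a chain of three atoms: C6 is double-bonded to S1, and S1 is bonded to O2. S1 is drawn with a formal plus charge and O2 with a formal minus charge. C6 carries one hydrogen and an isopropyl group. The partner in each member is an alkene with one substituent: C4 is double-bonded to C7, C7 is a bare methylene end, and C4 carries one hydrogen and a ring.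

Two bonds form in both members: C6-C7 and O2-C4. C6-S1 drops to a single bond, and C7-C4 drops to a single bond. No atom leaves.

The one group that changes sits directly on C4, an atom that picks up a new bond. In the 2-furyl member it is a furan ring, five atoms with one oxygen, joined to C4 through the ring carbon next to that oxygen. In the 2-fluorophenyl member it is a benzene ring joined to C4, with fluorine on the ring carbon next to the point of attachment, three bonds away from C4.

Each product is an uncharged five-membered ring made of C6, S1, O2, C4 and C7. The isopropyl group stays on C6, and the furan or fluorinated benzene ring stays on C4.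

Both members' barriers are counted from the separated molecules; no lower barrier is named where the two lie within 1.0 kcal/mol; both levels use one set of geometries, optimised at B3LYP-D3(BJ)/def2-SVP; the kind of energy and the medium stay the same throughout: electronic energy, in the gas phase.

The 2-furyl member comes to a barrier of 3.0 kcal/mol at B3LYP-D3(BJ)/def2-SVP, the 2-fluorophenyl member to one of 3.8 kcal/mol: 0.8 kcal/mol apart, and so too close to call.

At ωB97M-V/def2-TZVP, the 2-furyl member has a barrier of 13.9 kcal/mol and the 2-fluorophenyl member one of 15.4 kcal/mol: the 2-furyl member has the lower barrier, by 1.5 kcal/mol.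

With the change of level the 2-furyl member's barrier moves by +10.9 kcal/mol and the 2-fluorophenyl member's by +11.6 kcal/mol; with its sign, as the 2-fluorophenyl member's barrier less the 2-furyl member's, the gap reads +0.8 kcal/mol and then +1.5 kcal/mol: a move of 0.7 kcal/mol.

With 450 pairs of 356 reactions of this class counted, the sizes of the moves have these medians: 11.6 kcal/mol for a barrier, 0.7 kcal/mol for a gap; for eight of ten gaps the move is 1.2 kcal/mol or less; taken over the 302 pairs whose gap is called at B3LYP-D3(BJ)/def2-SVP: the same order at ωB97M-V/def2-TZVP in 254, the other order in none, too close to call in 48; this pair is among those counted.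

When a further pair of the class is taken up, what the gap is at B3LYP-D3(BJ)/def2-SVP serves as the estimate at ωB97M-V/def2-TZVP, and eight of ten stay within 1.2 kcal/mol of that; the barriers themselves move at least twice as far: 11.6 kcal/mol in the median against 0.7 kcal/mol; what is counted is what the change of level does to a pair's gap, not the error of either level.

The gap of this pair moves by 0.7 kcal/mol, which lies within the 1.2 kcal/mol that covers eight cases of ten; too close to call at B3LYP-D3(BJ)/def2-SVP, the pair's order is called at ωB97M-V/def2-TZVP: the 2-furyl member has the lower barrier.

How often such an estimate holds was counted on some computed cases of the class; for further cases it may hold less often.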